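On one alkene carbon of the reactant stand two groups, a primary amide and a carbon bearing two hydroxyl groups and one hydrogen: `C=C([C:6](N)=[O:9])[CH:8](O)[OH:7]>>C=C([CH:6](N)[OH:9])[C:8](O)=[O:7]`. The steps classed with this one are steps that start from one molecule, taken from two public data sets and computed anew; they share one pattern of bonds with it: a carbon-hydrogen bond forms, a hydrogen-oxygen bond forms, a carbon-hydrogen bond breaks, a hydrogen-oxygen bond breaks, a carbon-oxygen single bond becomes a double bond and a carbon-oxygen double bond becomes a single bond. In the steps of one class the same bonds change and the same ones share an atom; the members have at most 10 non-hydrogen atoms. In the amide, C6 carries the amino nitrogen and the doubly bonded O9. C8, the other reacting carbon, carries H8, the hydroxyl oxygen O7 with its hydrogen H7, and a second hydroxyl group. C6 and C8 are not bonded to each other; each is joined to the same alkene carbon, whose double bond runs to a methylene end. Two hydrogens are transferred in this step. H8 passes from carbon to carbon: C8-H8 breaks and C6-H8 forms. H7 passes from oxygen to oxygen: O7-H7 breaks and O9-H7 forms. C8-O7 rises to a double bond, and C6-O9 drops to a single bond. At the saddle point the reacting atoms C6, H8, C8, O7, H7 and O9 form a ring of six atoms. The product bears a carboxylic acid group at C8, with O7 as its carbonyl oxygen, and C6 now bears the former H8, the amino group and a hydroxyl group made up of O9 and the former H7. Both barriers count from the minimum at the reactant end of the path, at B3LYP-D3(BJ)/def2-SVP in the gas phase, with geometries and harmonic frequencies of that level; in this class one molecule passes through the saddle point. The zero-point energy is the vibrational energy left at absolute zero; the saddle point's share less the starting point's is added to the electronic barrier. In electronic energy the barrier is 56.8 kcal/mol, with zero-point energy 52.2 kcal/mol: this step's correction comes to -4.6 kcal/mol. Over 76 counted steps of the class: a median correction of -4.2 kcal/mol, -5.1 kcal/mol to -3.3 kcal/mol for four in five; this step's correction lies inside that range. With only the electronic barrier of a further step in hand: take off 4.2 kcal/mol, keep 0.9 kcal/mol as margin; at least four of five counted steps lay inside. For this step the median correction gives 52.6 kcal/mol, the computed barrier 52.2 kcal/mol: a gap of 0.4 kcal/mol, inside the margin.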